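Which bonds have to be made and broken in `CC[C:9](C)=[C:4]=O.CCC(C)=[C:8]=[O:7]>>CC/C(C)=[C:8]1\[C@@:9](C)(CC)[C:4](=O)[O:7]1`, and what does each molecule turn into from the left side to the right?

The step drawn here, read from left to right, is a [2+2] cycloaddition of two ketenes to a 4-alkylidene beta-lactone (the diketene type).

Two bonds form, C9-C8 and C4-O7, and each joins an atom of one ketene to an atom of the other. No atom pair comes apart: the double bond C9-C4 drops to a single bond, and the double bond C8-O7 drops to a single bond. The left side holds two molecules of one structure, with different atoms reacting: C9 and C4 in `CC[C:9](C)=[C:4]=O`, C8 and O7 in `CCC(C)=[C:8]=[O:7]`. C9 carries a methyl and an ethyl group, and C4 is the central ketene carbon. C8 is the central carbon of the other ketene, and O7 is its oxygen. The right side holds one molecule, `CC/C(C)=[C:8]1\[C@@:9](C)(CC)[C:4](=O)[O:7]1`, whose ring has four atoms. C8, C9, C4 and O7 make up that ring. C4 is the carbonyl carbon of the lactone, with O7 as the ring oxygen. C8 carries the exocyclic double bond, to the carbon with the methyl and ethyl groups of its ketene, and that alkene has a defined geometry as drawn. C9 is a quaternary stereocentre, with its configuration drawn.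

The geometries, the harmonic frequencies and the energies all come from one level, B3LYP-D3(BJ)/def2-SVP in the gas phase; in this class two molecules become one; a reaction energy here is the product side's energy less the reactant side's, taken between the separate, relaxed molecules of the two sides; free energies are for ideal gases at 298.15 K, each species at 1 atm. This step's reaction energy is -36.6 kcal/mol in electronic energy and -18.7 kcal/mol in free energy: a correction of +17.9 kcal/mol. By itself the entropy term is +15.2 kcal/mol: of two molecules' translation and rotation only one molecule's is left in the product; the remaining +2.7 kcal/mol of the correction comes from zero-point energy and thermal enthalpy. For the 22,021 computed steps of whatever class in which two molecules become one, the largest with 28 non-hydrogen atoms, the middle one of the corrections is +18.1 kcal/mol; four in five stay between +16.1 kcal/mol and +19.7 kcal/mol; so a step of no known class is estimated by its electronic reaction energy plus 18.1 kcal/mol, with 2.0 kcal/mol as the margin. That count is mostly of cycloadditions, though, and a whole class of any kind can lie outside its margin, often at about 15 kcal/mol. Narrowed to this class (134 counted steps) the median correction is +17.4 kcal/mol and four in five fall between +16.9 kcal/mol and +18.1 kcal/mol; this step lies inside that range. With the class known, add 17.4 kcal/mol to a further step's electronic reaction energy to get the one in free energy, with a margin of 0.7 kcal/mol, that range's farthest reach from its median; a margin here is on the correction alone, not on the reaction energy's own accuracy. Here the rule by the count of molecules yields -18.5 kcal/mol and the calculation -18.7 kcal/mol: a gap of 0.2 kcal/mol, inside that rule's margin of 2.0 kcal/mol. With the class's median instead, -36.6 kcal/mol plus 17.4 kcal/mol makes -19.2 kcal/mol, 0.5 kcal/mol away from the computed -18.7 kcal/mol, inside the class's margin of 0.7 kcal/mol; the nearer estimate is the coarser one.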